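`COC(OC)[C:4]1([N+:5](=[O:8])[O-:9])CC[CH2:6]1`

The reactant is a four-membered carbon ring. C4, a ring carbon, carries a nitro group through N5 and also a dimethoxymethyl group. Next to it in the ring stands C6, a methylene carbon that carries H6. The nitro group offers O9 and O8 on N5.

The step as drawn is `COC(OC)[C:4]1([N+:5](=[O:8])[O-:9])CC[CH2:6]1>>COC(OC)[C:4]1=[CH:6]CC1.[N:5](=[O:8])[OH:9]`.

As drawn, from left to right, this step is a five-centre loss of nitrous acid from a nitroalkane.

Two bonds break, C4-N5 and H6-C6, and H6-O9 forms. C6-C4 rises to a double bond in the ring.

How high is the saddle point of this step, and is that height one number or several? Unless something else is named, barriers are counted from the reactant at its lowest located minimum and given in electronic energy, in the gas phase, at ωB97M-V/def2-TZVP//B3LYP-D3(BJ)/def2-SVP. The calculation finds a barrier that comes to 49.9 kcal/mol above the reactant at its lowest located minimum, in electronic energy at ωB97M-V/def2-TZVP//B3LYP-D3(BJ)/def2-SVP in the gas phase.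

What becomes of that number when the kind of energy is exchanged? With zero-point energy included, the step has a barrier that comes to 44.8 kcal/mol above the reactant at its lowest located minimum, in electronic energy with zero-point energy at ωB97M-V/def2-TZVP//B3LYP-D3(BJ)/def2-SVP in the gas phase.

And the enthalpy? The enthalpy of activation is the heat that the reactant must take up at constant pressure to reach the saddle point. For this step, the computed value is a barrier that comes to 45.1 kcal/mol above the reactant at its lowest located minimum, in enthalpy at ωB97M-V/def2-TZVP//B3LYP-D3(BJ)/def2-SVP in the gas phase.

Where does free energy place the same saddle point? The harmonic treatment yields a barrier that comes to 44.6 kcal/mol above the reactant at its lowest located minimum, in free energy (harmonic, 1 atm) at ωB97M-V/def2-TZVP//B3LYP-D3(BJ)/def2-SVP in the gas phase. The treatment of low modes gives a barrier that comes to 44.5 kcal/mol above the reactant at its lowest located minimum, in free energy (low modes after Grimme, 1 atm) at ωB97M-V/def2-TZVP//B3LYP-D3(BJ)/def2-SVP in the gas phase.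

What does the standard state do? Harmonic modes at the other standard state give a barrier that comes to 44.6 kcal/mol above the reactant at its lowest located minimum, in free energy (harmonic, 1 M) at ωB97M-V/def2-TZVP//B3LYP-D3(BJ)/def2-SVP in the gas phase. The treatment of low modes at that standard state gives a barrier that comes to 44.5 kcal/mol above the reactant at its lowest located minimum, in free energy (low modes after Grimme, 1 M) at ωB97M-V/def2-TZVP//B3LYP-D3(BJ)/def2-SVP in the gas phase.

What if the structures stay and only the level of theory is exchanged? One set of structures, the saddle point and the minima on both sides as optimised at B3LYP-D3(BJ)/def2-SVP, gives a barrier in electronic energy above the reactant at its lowest located minimum in the gas phase of 47.6 kcal/mol at B3LYP-D3(BJ)/def2-SVP, 48.8 kcal/mol at B3LYP/6-31G(d), 49.0 kcal/mol at B3LYP-D3(BJ)/6-31G(d), 49.7 kcal/mol at ωB97X-D/6-311+G(d,p) and 49.9 kcal/mol at ωB97M-V/def2-TZVP. Set against the level of the geometries, in electronic energy in the gas phase, the change from B3LYP-D3(BJ)/def2-SVP to B3LYP/6-31G(d)//B3LYP-D3(BJ)/def2-SVP raises the barrier, counted from the reactant at its lowest located minimum, by 1.2 kcal/mol. In electronic energy in the gas phase, the change from B3LYP-D3(BJ)/def2-SVP to B3LYP-D3(BJ)/6-31G(d)//B3LYP-D3(BJ)/def2-SVP raises the barrier, counted from the reactant at its lowest located minimum, by 1.4 kcal/mol. In electronic energy in the gas phase, the change from B3LYP-D3(BJ)/def2-SVP to ωB97X-D/6-311+G(d,p)//B3LYP-D3(BJ)/def2-SVP raises the barrier, counted from the reactant at its lowest located minimum, by 2.1 kcal/mol.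

Does a continuum around the molecule move the saddle point? At B3LYP-D3(BJ)/def2-SVP, in electronic energy, a conductor-like polarizable continuum model of acetonitrile in place of the gas phase moves the barrier, counted from the reactant at its lowest located minimum, by 0.3 kcal/mol: the two values count as about the same. At B3LYP-D3(BJ)/def2-SVP, in electronic energy, the SMD (solvation model based on density) continuum model of acetonitrile in place of the gas phase moves the barrier, counted from the reactant at its lowest located minimum, by 0.1 kcal/mol: the two values count as about the same. At B3LYP-D3(BJ)/def2-SVP, in electronic energy, a conductor-like polarizable continuum model of toluene in place of the gas phase moves the barrier, counted from the reactant at its lowest located minimum, by 0.1 kcal/mol: the two values count as about the same. At B3LYP-D3(BJ)/def2-SVP, in electronic energy, the SMD (solvation model based on density) continuum model of toluene in place of the gas phase moves the barrier, counted from the reactant at its lowest located minimum, by 0.2 kcal/mol: the two values count as about the same.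

Where does the step end? Its products are `COC(OC)C1=CCC1` and `O=NO`. The step has a reaction energy that comes to 14.9 kcal/mol between the minima at the two ends of the path, in electronic energy at ωB97M-V/def2-TZVP//B3LYP-D3(BJ)/def2-SVP in the gas phase. The path shows a reaction energy that comes to 17.4 kcal/mol between the minima at the two ends of the path, in electronic energy at B3LYP-D3(BJ)/def2-SVP in the gas phase.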